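We start with what sits around the reacting atoms in `FC(F)(F)c1cccc[n:6]1.[CH2:1]1[O:9][O:5]1>>FC(F)(F)c1cccc[n+:6]1[O-:9].[CH2:1]=[O:5]`. N6 is the ring nitrogen of `FC(F)(F)c1cccc[n:6]1`, and the trifluoromethyl group stands on the ring carbon next to it. The other partner, `[CH2:1]1[O:9][O:5]1`, is a three-membered ring. C1 is its methylene carbon, bonded to O9 and O5, and O9 is bonded to O5. The step drawn here, read from left to right, is an oxidation of a pyridine at nitrogen to its N-oxide by a dioxirane. Across the arrow N6-O9 forms, O9-O5 breaks, O9-C1 breaks, and O5-C1 rises to a double bond.

From the structures one would expect the lone pair on N6 to attack O9, with O9-O5 as the leaving-group bond. The forecaster reasoned that a dioxirane with no alkyl groups on C1 would give a low barrier by itself. It also expected the trifluoromethyl group to make N6 a poorer nucleophile and to raise that barrier. The forecaster concluded that the barrier would be moderate. The forecaster reasoned that O9-C1 would break only once O9-O5 was gone, because only then would the fragment gain its drive to open into a carbonyl. N6-O9 should therefore change before O9-C1. The weakened nucleophile should place the transition state centrally. The path should then run in two stages, substitution at oxygen and then carbonyl formation.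

To walk the path we fix our terms: unless the sentence names something else, read every energy as electronic energy at B3LYP-D3(BJ)/def2-SVP in the gas phase and every barrier as measured from the complex of the two partners. Bond orders are Wiberg bond orders in the IAO basis. At O9 we look toward N6, O5 and C1, and the point at 1% of the stretch of the path in which the bonds change has an electronic energy at B3LYP-D3(BJ)/def2-SVP in the gas phase of 10.7 kcal/mol above the complex of the two partners, with 2.18 Å for N6-O9 (bond order 0.09), 1.56 Å for O9-O5 (0.87), 1.37 Å for O9-C1 (0.96).

Where does the transition state lie? The transition state comes at 45% of the stretch of the path in which the bonds change. The blind forecast that the transition state would be central does not hold: judged by how far the bond changes have come, the transition state is early.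

How high is this saddle point? The calculation gives a barrier that comes to 31.7 kcal/mol in electronic energy above the complex of the two partners at ωB97M-V/def2-TZVP//B3LYP-D3(BJ)/def2-SVP in the gas phase. The profile we are walking has a barrier that comes to 22.7 kcal/mol in electronic energy above the complex of the two partners at B3LYP-D3(BJ)/def2-SVP in the gas phase. The blind forecast of 16.0 kcal/mol for the barrier in electronic energy above the complex of the two partners at B3LYP-D3(BJ)/def2-SVP in the gas phase lies 6.7 kcal/mol under the calculated value.

Do the bonds change together or one after the other? Along the path O9-O5 changes before O9-C1. O9-O5 is half changed at 39% of the stretch of the path in which the bonds change, and O9-C1 is half changed at 67% of that stretch. As for the sequence of N6-O9 and O9-C1, the blind forecast that N6-O9 would change before O9-C1 along the path stays open: the calculation does not settle it. The forecast that the path would run in two stages does not hold: along the path the bonds change in one stage.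

Back at O9, with N6, O5 and C1 in view, the point at 99% of the stretch of the path in which the bonds change has an electronic energy at B3LYP-D3(BJ)/def2-SVP in the gas phase of 17.8 kcal/mol below the complex of the two partners, with 1.27 Å for N6-O9 (bond order 1.25), 2.48 Å for O9-O5 (0.05), 2.02 Å for O9-C1 (0.17). From the point at 99% of that stretch the energy has 14.9 kcal/mol yet to fall to the minimum at the product end of the path. The step has a -32.7 kcal/mol reaction energy in electronic energy between the minima at the two ends of the path at B3LYP-D3(BJ)/def2-SVP in the gas phase. With the geometries unchanged, a better level, ωB97M-V/def2-TZVP, gives this step a reaction energy of -25.4 kcal/mol.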